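Which bonds have to be made and broken in `CCOC(=O)[C:3](/[CH:6]=[CH:4]\[CH:8]=[CH:2]\C)=[C:7]=O>>CCOC(=O)[C:3]1=[CH:6][CH:4]=[CH:8][C@@H:2](C)[C:7]1=O`, and how high is the barrier of this step? The step drawn here, read from left to right, is a six-electron ring closure of a dienylketene to a cyclohexa-2,4-dienone. C7-C2 is the bond that has to be made, and it joins the ketene carbon C7 to the chain end C2. No pair of atoms comes apart: C7-C3, C6-C4 and C8-C2 each drops to a single bond, while C3-C6 and C4-C8 each rises to a double bond. In the reactant, C7 bears the ketene oxygen through a double bond, and C3 bears the ethyl ester group as well as the chain of C6, C4, C8 and C2. C2 bears a methyl group and a hydrogen. The new ring in the product is six-membered and holds C3, C6, C4, C8, C2 and C7; in it C7 is a ketone carbon, and C2 is a stereocentre with its hydrogen, its methyl group and the new bond to C7. Geometries from B3LYP-D3(BJ)/def2-SVP; on them electronic energies in the gas phase, barriers from the reactant at its lowest located minimum. 12.6 kcal/mol at B3LYP/def2-SVP, 9.9 kcal/mol at B3LYP-D3(BJ)/def2-SVP: this step's barrier moves by -2.7 kcal/mol between the two. Its class, 115 steps computed alike, has a median of -2.0 kcal/mol for that change, with eight of ten from -3.6 kcal/mol to -1.0 kcal/mol: this step lies inside that span. For a next step of this class computed alike, add the class's median to its barrier at B3LYP/def2-SVP and allow 1.6 kcal/mol either way for the barrier at B3LYP-D3(BJ)/def2-SVP: in the class itself that held for eight of ten or more of the steps. This step's own barriers, 12.6 kcal/mol at B3LYP/def2-SVP and 9.9 kcal/mol at B3LYP-D3(BJ)/def2-SVP, differ by 2.7 kcal/mol; adding the median gives 10.6 kcal/mol and leaves 0.7 kcal/mol: within the allowance. This step is one of the 115 steps counted.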